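`COC(=O)[c:7]1[n:9][n:3][n:1](-c2cccc(F)c2)[n:2]1`

C7-N9 and N1-N3 are the two bonds that have to break in `COC(=O)[c:7]1[n:9][n:3][n:1](-c2cccc(F)c2)[n:2]1>>COC(=O)[C:7]#[N+:2][N-:1]c1cccc(F)c1.[N:9]#[N:3]`. The step drawn here, read from left to right, is a loss of dinitrogen from a 2,5-disubstituted tetrazole to a nitrile imine. Nothing new has to form between atoms that start apart. I read the left side of the drawing now. The ring has five atoms: C7, N9, N3, N1 and N2. It holds four nitrogens and one carbon. C7 carries the ester group. N1 carries the fluorophenyl group. N2 is bonded to C7 and to N1, and both of those links survive on the right. Both groups stay where they are. N3 and N9 are neighbours in the ring, and they leave as one molecule, `[N:9]#[N:3]`. Its N3-N9 link is drawn as a triple bond. The other molecule is `COC(=O)[C:7]#[N+:2][N-:1]c1cccc(F)c1`. There C7-N2 is drawn as a triple bond too. N2 bears a formal plus charge and N1 a formal minus charge. I keep the labels in front of me: C7 and N2 stay in one molecule, and N1 is joined to them through N2. N3 and N9 end up apart from all three. Cutting C7-N9 and N1-N3 is therefore all the drawing asks for.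

That settles the structures. I commit to a plan: I track the two breaking bonds from the reactant end toward the product end, and I read energy and bond order at each stop. My conventions come now. Unless something else is named, an energy here is an electronic energy at B3LYP-D3(BJ)/def2-SVP in the gas phase, and a barrier is counted from the minimum at the reactant end of the path. Charges are IAO charges and bond orders are Wiberg bond orders in the IAO basis.

Now I look at C7-N9 and N1-N3. At 3% of the stretch of the path in which the bonds change the electronic energy at B3LYP-D3(BJ)/def2-SVP in the gas phase is 10.6 kcal/mol above the minimum at the reactant end of the path, with C7-N9 at 1.37 Å (bond order 1.28), N1-N3 at 1.48 Å (1.10).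

Do C7-N9 and N1-N3 break together or one after the other? Along the path C7-N9 lags behind N1-N3. I place both bonds on the stretch. N1-N3 reaches half of its change at 24% of the stretch of the path in which the bonds change, and C7-N9 reaches half of its change at 66% of that stretch. The path runs in two stages through a single transition state, with no minimum between them.

Where does the transition state lie? The transition state lies at 72% of the stretch of the path in which the bonds change. And how far have the bond changes come there? Judged by how far the bond changes have come at the transition state, 73% on average (under 40% early, over 60% late), the transition state is late; the per cent of the stretch says where it lies on the way, which is another measure. At that spot I read C7-N9 and N1-N3 again. At 72% of the stretch of the path in which the bonds change the electronic energy at B3LYP-D3(BJ)/def2-SVP in the gas phase is 35.0 kcal/mol above the minimum at the reactant end of the path, with C7-N9 at 1.79 Å (bond order 0.49), N1-N3 at 2.38 Å (0.20).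

The point at 72% of that stretch is not the path's end: its energy stands 20.8 kcal/mol above the minimum at the product end of the path. The step comes with a reaction energy in electronic energy between the minima at the two ends of the path at B3LYP-D3(BJ)/def2-SVP in the gas phase that comes to 14.2 kcal/mol.

How high is the barrier? For the climb the calculation finds a barrier in electronic energy above the minimum at the reactant end of the path at B3LYP-D3(BJ)/def2-SVP in the gas phase that comes to 35.0 kcal/mol. Beside it stands a barrier in electronic energy above the minimum at the reactant end of the path at ωB97M-V/def2-TZVP//B3LYP-D3(BJ)/def2-SVP in the gas phase that comes to 43.9 kcal/mol.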